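`CC(=O)[CH:5]=[N+:4]=[N-:6].COC[C:9]#[CH:3]>>COC[C:9]1=[CH:3][N:6]=[N:4][C@H:5]1C(C)=O`

`[CH2:5]=[N+:4]=[N-:6].COC[C:9]#[CH:3]>>COC[C:9]1=[CH:3][N:6]=[N:4][CH2:5]1`

Taken from left to right as drawn, each of the two reactions is a 1,3-dipolar cycloaddition of a diazo compound to an alkyne.

In the acetyl member and the hydrogen member alike, the left-hand side holds the same terminal alkyne, with a methoxymethyl group on C9 and a hydrogen on C3, beside a diazo compound whose chain runs C5, N4, N6. The right-hand side of each reaction is one molecule with a ring of five atoms: C5, N4, N6, C3 and C9. This ring has two bonds that the left-hand side lacks, as C5-C9 and N6-C3 form. None of the drawn connections between atoms is gone entirely. C5-N4 drops to a single bond, and C9-C3, a triple bond on the left-hand side, is a double bond on the right-hand side. The formal charges on N4 and N6 are gone from the right-hand side. The one group that is changed stands on C5: an acetyl group in the acetyl member, a hydrogen in its place in the hydrogen member. On the left-hand side this position is on the diazo carbon, at the end of the chain. On the right-hand side it is on the ring carbon bonded to N4 and C9. On both sides the group therefore sits directly on an atom whose bonds change.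

A reaction energy is, for both members, the difference between the separate, relaxed molecules of the two sides, left-hand side subtracted from right-hand side; lower means further towards the negative; at 1.0 kcal/mol or less apart, two reaction energies are too close to call; at neither level is a structure relaxed again: reactants and products stand as optimised at B3LYP-D3(BJ)/def2-SVP; only the level changes; the reaction energies stay electronic and in the gas phase.

The acetyl member has a reaction energy of -49.2 kcal/mol at B3LYP-D3(BJ)/def2-SVP, the hydrogen member one of -55.6 kcal/mol; the hydrogen member's reaction energy is the lower of the two, by 6.4 kcal/mol.

For the reaction energy at ωB97M-V/def2-TZVP the calculation returns -51.0 kcal/mol for the acetyl member and -57.3 kcal/mol for the hydrogen member; the hydrogen member's reaction energy is the lower of the two, by 6.3 kcal/mol.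

The difference, the hydrogen member's reaction energy less the acetyl member's, is itself a reaction energy: that of a formal exchange, the hydrogen member's reaction run forwards and the acetyl member's run backwards.

Between B3LYP-D3(BJ)/def2-SVP and ωB97M-V/def2-TZVP the shifts in reaction energy are -1.8 kcal/mol for the acetyl member, -1.7 kcal/mol for the hydrogen member; the difference reads -6.4 kcal/mol at B3LYP-D3(BJ)/def2-SVP and -6.3 kcal/mol at ωB97M-V/def2-TZVP and so changes by 0.1 kcal/mol.

For 566 counted pairs from 491 reactions of the class, the median shift of a reaction energy is 2.5 kcal/mol in size, the median change of a difference 0.5 kcal/mol; eight in ten differences change by 1.4 kcal/mol or less; of 448 pairs with a lower member at B3LYP-D3(BJ)/def2-SVP, that member is still the lower at ωB97M-V/def2-TZVP in 405, the other one in 11, and the call is too close in 32; this pair was itself counted for the class.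

In the case of one more pair from this class, take the difference as it stands at B3LYP-D3(BJ)/def2-SVP and use that value at ωB97M-V/def2-TZVP: eight pairs out of ten stay within 1.4 kcal/mol; the lower member stays the lower in 405 of 448 pairs that can be ranked; for a single reaction energy the median shift is 2.5 kcal/mol: at least twice a difference's 0.5 kcal/mol; the 1.4 kcal/mol reflects how the differences scatter, not how accurate either level is.

The rule, applied to this pair, misses by 0.1 kcal/mol, within the 1.4 kcal/mol allowed; the ranking is the same both times: the hydrogen member lies lower at B3LYP-D3(BJ)/def2-SVP and at ωB97M-V/def2-TZVP.

How often such an estimate holds was counted on some computed cases of the class; for further cases it may hold less often.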